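The bonds that have to be made and broken are read from the labelled step `COC(=O)[N-:4]/[N+:2](C)=[N:6]/C.N#CC[CH:7]=[CH2:5]>>COC(=O)[N:4]1[N:2](C)[N:6](C)[C@@H:7](CC#N)[CH2:5]1`. The step drawn here, read from left to right, is a 1,3-dipolar cycloaddition of an azimine to an alkene. On the left stand two molecules. The azimine `C/[N:6]=[N+:2](\C)[N-:4]C(=O)OC` is an open chain of three nitrogen atoms, N4, N2 and N6: N4 bears the formal negative charge and a methoxycarbonyl group, N2 bears the formal positive charge and a methyl group, and N6, joined to N2 by a double bond, bears another methyl group. The alkene `[CH2:5]=[CH:7]CC#N` has its double bond between C7 and C5; C7 carries a cyanomethyl group, and C5 is a methylene end. On the right stands one molecule, `COC(=O)[N:4]1[CH2:5][C@H:7](CC#N)[N:6](C)[N:2]1C`, a saturated ring of five atoms in the sequence N4, N2, N6, C7, C5. Two bonds form: N6-C7 joins the end nitrogen bearing the methyl group to the substituted alkene carbon, and N4-C5 joins the end nitrogen bearing the methoxycarbonyl group to the methylene end. N6-N2 drops to a single bond, and C7-C5 drops to a single bond. No connection between atoms is lost. N2 and N4 carry no formal charge in the product. C7 is a stereocentre there, drawn with one configuration. The two reaction energies told here are taken between the separate, relaxed molecules of the two sides, as the product side's energy less the reactant side's; throughout this class two molecules become one; geometries, harmonic frequencies and energies are all computed at B3LYP-D3(BJ)/def2-SVP in the gas phase; each species counts as an ideal gas at 1 atm, 298.15 K. This step has an electronic reaction energy of -44.1 kcal/mol; in free energy it stands at -24.5 kcal/mol: a correction of +19.6 kcal/mol. +16.2 kcal/mol is the entropy term by itself: two freely moving molecules have become one, which trades translation and rotation for vibration; the remaining +3.4 kcal/mol of the correction comes from zero-point energy and thermal enthalpy. Leaving the class aside and counting all 22,021 computed steps in which two molecules become one, none larger than 28 non-hydrogen atoms, +18.1 kcal/mol is the median correction, and from +16.1 kcal/mol to +19.7 kcal/mol lie four in five; without a class to go by, the estimate is the electronic reaction energy plus 18.1 kcal/mol, give or take 2.0 kcal/mol. That margin comes from the classes counted, most of them cycloadditions, and does not hold for every class: many steps that join two molecules add only about 15 kcal/mol. In this one class 232 steps are counted: median correction +19.0 kcal/mol, four fifths of them between +17.4 kcal/mol and +19.8 kcal/mol; this step's own correction lies inside that range. The class's rule gives a further step's reaction energy in free energy as its electronic reaction energy plus 19.0 kcal/mol, give or take 1.6 kcal/mol, as far as that range reaches from the median; neither margin says how accurate a reaction energy is at this level: each measures the spread of the correction. For this step the coarser estimate is -26.0 kcal/mol, the computed value -24.5 kcal/mol: 1.5 kcal/mol away, inside the coarser rule's margin of 2.0 kcal/mol. With the class known, -44.1 kcal/mol plus 19.0 kcal/mol comes to -25.1 kcal/mol, which leaves 0.6 kcal/mol to the computed -24.5 kcal/mol, inside the class's margin of 1.6 kcal/mol; on this step the class's rule is the closer of the two.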